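The forecaster had the two drawn structures, the bonds that change, and the method and medium of the calculation. It had no geometry of the saddle point and no energy. The starting material is `CC(O)(O)N(O)C=O` and the product is `CC(O)N(O)C(=O)O`; with labels on the reacting atoms the step reads `O[N:10]([CH:5]=[O:9])[C:4](O)([OH:7])[CH3:3]>>O[N:10]([CH:5]([OH:9])[CH3:3])[C:4](O)=[O:7]`.

What the drawings show is plain enough. C4 carries the methyl carbon C3 and two hydroxyl groups, one of them O7 with H7. The formyl carbon C5, with its oxygen O9, hangs on the same nitrogen N10 as C4. In the step C3-C4 breaks and C5-C3 forms, so the methyl group moves from one carbon on nitrogen to the other. The bond O7-H7 breaks and O9-H7 forms, so the proton changes oxygens. In the drawn product C4-O7 rises to a double bond and C5-O9 drops to a single bond.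

The forecaster reasoned that a saturated methyl carbon has neither a lone pair nor a pi system to support it while it bridges two carbons. It thought that bridging across a nitrogen, between carbons that are not neighbours, would be costly. The forecaster assumed that the hydroxyl groups and the nitrogen lone pair would feed C4 as its bond to the methyl stretched, and that the proton relay would avoid charge separation. It still expected a high barrier. The forecaster pictured the methyl group roughly midway between C4 and C5, so that C3-C4 should be clearly stretched at the saddle point. It thought the proton would be shared between O7 and O9. The forecaster judged that breaking and forming would be nearly balanced, so the transition state should be central.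

Now the optimised structures. The reacting atoms form a ring of six atoms at the saddle point, and the vibrational analysis shows a single imaginary frequency of 745i cm-1. The methyl bond starts from C3-C4 at 1.52 Å at the reactant end of the path, and the saddle point has C3-C4 at 2.22 Å at the transition state. On that distance, the forecast of 2.10 Å for C3-C4 came out 0.12 Å too short, which counts as a hit. On the other side of the methyl group the calculation finds C5-C3 at 2.14 Å.

The proton is the next question. The hydroxyl bond begins with O7-H7 at 0.99 Å at the reactant end of the path, and the saddle point holds O7-H7 at 1.04 Å at the transition state. The forecast of 1.20 Å for O7-H7 came out 0.16 Å too long. The receiving oxygen stands off, with O9-H7 at 1.54 Å.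

How high is the climb? A word on conventions: what follows is electronic energy at M06-2X/def2-TZVP on geometries from B3LYP-D3(BJ)/def2-SVP in the gas phase wherever nothing else is named, with each barrier counted from the minimum at the reactant end of the path. The computed path passes over a barrier of 80.9 kcal/mol in electronic energy above the minimum at the reactant end of the path at M06-2X/def2-TZVP//B3LYP-D3(BJ)/def2-SVP in the gas phase. For the height, the blind forecast of 52.0 kcal/mol for the barrier in electronic energy above the minimum at the reactant end of the path at M06-2X/def2-TZVP//B3LYP-D3(BJ)/def2-SVP in the gas phase came out 28.9 kcal/mol too low. Between the two ends the same calculation gives a reaction energy of -6.7 kcal/mol in electronic energy between the minima at the two ends of the path at M06-2X/def2-TZVP//B3LYP-D3(BJ)/def2-SVP in the gas phase.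

What remains is how far each bond has come at the top. For this, by bond order is meant the Wiberg bond order in the IAO basis, by charge the IAO charge, at B3LYP-D3(BJ)/def2-SVP. For the methyl group, C3-C4 has made 69% of its change in bond order at the transition state, and C5-C3 has made 39% of its change in bond order. For the proton, O7-H7 has made 16% of its change in bond order, and O9-H7 has made 14% of its change in bond order. Over the whole set, the four forming and breaking bonds have made 35% of their change in bond order on average. As to where the saddle point lies on the path, the blind forecast that the transition state would be central does not hold: the transition state is early.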